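Bonds to make and break, reading `CC(=O)[N-:9]/[N+:2](C)=[N:3]/C1CC1.C[CH:6]=[CH2:1]>>CC(=O)[N:9]1[N:2](C)[N:3](C2CC2)[C@@H:6](C)[CH2:1]1`: N3-C6 and N9-C1 form, N3-N2 drops to a single bond, and C6-C1 drops to a single bond. The step drawn here, read from left to right, is a 1,3-dipolar cycloaddition of an azimine to an alkene. Notes on the left side: the azimine is an open chain of three nitrogens, N9, N2 and N3. N9 has the formal minus charge and an acetyl group. N2 has the formal plus charge and a methyl group. N3 has a cyclopropyl group and takes the double bond from N2. The partner is propene: C6 is its inner alkene carbon, with one hydrogen and the methyl group, and C1 is the methylene end. Now the right side, which is one neutral molecule. The product is a saturated five-membered ring made of three nitrogens in a row and two carbons. Both formal charges are gone, and each ring nitrogen has three single bonds. C6 is a stereocentre, drawn as a single configuration, and its methyl group lies on the ring carbon beside the cyclopropyl-bearing nitrogen. C1 is a ring methylene beside the acetyl-bearing nitrogen.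

A reaction energy is the difference between the separate, relaxed molecules of the two sides; electronic energies in the gas phase are used throughout; the geometries come from B3LYP-D3(BJ)/def2-SVP and stay the same at both levels. For this step the calculation gives a reaction energy of -37.4 kcal/mol at B3LYP/def2-SVP and of -47.6 kcal/mol at B3LYP-D3(BJ)/def2-SVP; that is a shift of -10.2 kcal/mol. For this class (232 counted steps), shifts run from -10.9 kcal/mol to -7.8 kcal/mol in eight cases of ten, with a median of -9.4 kcal/mol; among those counted, this step lies inside that span. Given a further step of the class, the reaction energy at B3LYP-D3(BJ)/def2-SVP is estimated as the one at B3LYP/def2-SVP less 9.4 kcal/mol, give or take 1.6 kcal/mol, as far as that span reaches from the median; that margin is on the change of level alone. For this step the rule yields -37.4 kcal/mol less 9.4 kcal/mol, that is -46.8 kcal/mol; the calculation at B3LYP-D3(BJ)/def2-SVP has -47.6 kcal/mol; the two values lie 0.8 kcal/mol apart, inside the margin.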